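Which bonds form and which break? `[H]/[N:5]=[NH+:8]\[CH-:12]C.N[CH2:4]O>>C[CH:12]([NH:8][NH2:5])[CH:4](N)O` is the first reaction, and `N[C:9](N)=[NH:10].C[C:6](=O)[NH2:7]>>C[C:6](=O)[NH:10][C:9](N)(N)[NH2:7]` is the second reaction.

Take the bonds of the first reaction. Here C4-C12 forms, N5-H4 forms and C4-H4 breaks. Hydrogen H4 starts on carbon C4 and ends on nitrogen N5. N8-N5 drops to a single bond. The reacting atoms C4, C12, N8, N5 and H4 form a ring of five atoms at the transition state.

The second reaction has its own set of bonds. Here C9-N7 forms, N10-C6 forms and C6-N7 breaks. Nitrogen N7 starts on carbon C6 and ends on carbon C9, and it carries its two hydrogens with it. C9-N10 drops to a single bond. The reacting atoms C9, N7, C6 and N10 form a ring of four atoms at the transition state.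

Now the molecules of the first reaction. One of them is a short charged chain. Carbon C12 bears a methyl group, one hydrogen and a formal minus charge. It is joined to N8, which bears one hydrogen and a formal plus charge. N8 is double-bonded to N5, and N5 bears one hydrogen. The partner is aminomethanol, where C4 carries an amino group, a hydroxyl group and two hydrogens, H4 among them.

The product of the first reaction is one open chain with no formal charge on any atom. C12 keeps its methyl group and its hydrogen and is now bonded to C4. C4 keeps its amino group, its hydroxyl group and one hydrogen. From C12 a chain of two nitrogens runs out: N8 with one hydrogen, then N5 with two, the former H4 being one of them. What is there now that was absent at the start is a carbon-carbon bond between the two pieces of the skeleton and a terminal amino group at N5.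

The molecules of the second reaction carry no formal charges. Guanidine supplies C9, which bears two amino groups and a double bond to N10, and N10 bears one hydrogen. Acetamide supplies C6, which bears a methyl group, a carbonyl oxygen and the amino nitrogen N7.

In the product of the second reaction, C9 bears four nitrogens: its two amino groups, N7 and N10. N10 keeps its one hydrogen and now links C9 to C6. C6 keeps its methyl group and its carbonyl oxygen, so the amide group survives, now built on N10.

Side by side, the two drawings share a frame. In each, two bonds form, one bond breaks and one drawn double bond ends as a single bond. In each, one atom changes its partner: a hydrogen in the first reaction, a nitrogen in the second. Every atom of the left side reappears on the right in both drawings.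

The drawings part in much else. The first reaction makes a carbon-carbon bond and a nitrogen-hydrogen bond, and the second makes two carbon-nitrogen bonds. The first reaction starts with formal charges, and the second has none anywhere. The ring of reacting atoms has five members in the first reaction and four in the second. A carbonyl group stands in the second reaction alone.

Where the bonds to hydrogen sit gives the pairing its axis: in the first reaction a hydrogen is among the atoms whose bonds form or break, in the second reaction none is; both start from two molecules and end as one; the two are paired because their electronic barriers lie within 5.0 kcal/mol, their heavy atoms within three, they share no molecule and are not of one class.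

All barriers here stand at ωB97M-V/def2-TZVP on geometries from B3LYP-D3(BJ)/def2-SVP in the gas phase; each barrier is counted from the separated molecules. Zero-point and thermal terms come from a frequency calculation at B3LYP-D3(BJ)/def2-SVP, at 298.15 K.

The barrier of the first reaction, kind by kind, in kcal/mol: 37.2 (electronic energy), 35.8 (with zero-point energy), 35.3 (enthalpy), 47.3 (free energy, harmonic, 1 atm), 45.8 (free energy, low modes after Grimme, 1 M). The barrier of the second reaction, kind by kind, in kcal/mol: 40.8 (electronic energy), 42.5 (with zero-point energy), 41.0 (enthalpy), 57.3 (free energy, harmonic, 1 atm), 54.7 (free energy, low modes after Grimme, 1 M).

From 1 atm to 1 M both free-energy barriers fall by 1.9 kcal/mol at 298.15 K (RT ln 24.46): in each reaction two molecules become one saddle point. Apart from the standard state, the last step moves the first reaction's barrier by +0.4 and the second's by -0.7 kcal/mol: the low modes' treatment after Grimme.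

In electronic energy the second reaction's barrier is the higher by 3.6 kcal/mol, in free energy (low modes after Grimme, 1 M) by 8.9 kcal/mol: the gap has grown by 5.3 kcal/mol. Step by step, the first reaction's barrier less the second's changes by -3.1 with zero-point energy, by +1.0 on the way to enthalpy, by -4.3 on the way to free energy and by +1.1 kcal/mol in the last step; a plus raises the first reaction's barrier against the second's. The largest of the four parts is that of the step to free energy; in 42 of every 100 pairs of this kind (a hydrogen at the changing bonds in one reaction alone; both from two molecules to one) chosen as this one is, computed alike, in which one step leads at all, the same step leads; what the step to free energy gives, the last step takes back in part. From enthalpy to free energy (harmonic, 1 atm) the second reaction's barrier shifts by +16.3 and the first reaction's by +12.0 kcal/mol; 4.3 kcal/mol lies between the two steps, and the higher one is the second reaction's. The first reaction: translation +10.6, rotation +5.4, vibrations -4.0 kcal/mol: together the step of +12.0 kcal/mol from enthalpy to free energy (harmonic, 1 atm). Of the second reaction's step of +16.3 kcal/mol from enthalpy to free energy (harmonic, 1 atm), translation gives +10.7, rotation +5.9, the vibrations -0.3 kcal/mol. The gap between the two steps comes from the vibrations, 3.7 kcal/mol, and, the same way, from the motion of whole molecules (translation and rotation), 0.6 kcal/mol; in 17 of 100 pairs of this kind in which this step leads the larger of the two differences comes from the vibrations. As in 67 of 100 pairs of this kind, the reaction with a hydrogen among the atoms whose bonds form or break has the lower zero-point step; this share is counted over all pairs of the kind, and asks only which zero-point step is the lower.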